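The drawn structures come first: `c1ccc(/[CH:6]=[CH:3]/C(=O)O[C@@H]2[C@H]3OC(C[C@H]3O[C@@H]2Cc2ccccc2)=O)cc1.[cH:8]1o[cH:4][cH:1][cH:2]1>>[C@H:4]12O[C@@H:8]([CH:2]=[CH:1]2)[C@@H:3](C(=O)O[C@H]2[C@H](O[C@H]3[C@@H]2OC(=O)C3)Cc2ccccc2)[C@@H:6]1c1ccccc1`. The left side holds two molecules, the substrate `c1(ccccc1)/[CH:6]=[CH:3]/C(=O)O[C@H]1[C@H](O[C@@H]2CC(O[C@@H]21)=O)Cc1ccccc1` and the furan `[cH:8]1[cH:2][cH:1][cH:4]o1`. In the substrate an ester links a pair of fused rings, one of which carries a benzyl group, to a carbon-carbon double bond between C3 and C6. C3 is bonded to the ester carbonyl carbon, and C6 is bonded to a phenyl group. In the furan the ring oxygen is bonded to C4 and C8, and the carbons run C4, C1, C2, C8. On the right side two bonds have formed, C6-C4 and C3-C8. The ring oxygen now bridges C4 and C8. C3-C6 drops to a single bond, as do C4-C1 and C2-C8, while C1-C2 becomes double.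

The reaction is a Diels-Alder reaction.

The forecaster had the drawings, the bonds that change, the method and what was asked, but no number. It reasoned that the furan would be a reluctant diene because the reaction would give up its aromatic stabilisation. The alkene was thought to be a weak partner too, with a single ester group to activate it and a substituent on each of its carbons. The phenyl group was expected to lose its conjugation with the double bond, which should further raise the barrier. The forecaster assumed that dispersion attraction between the furan and the large substrate would offset part of that cost. From these items it reasoned toward one figure for the barrier.

For the two new bonds, the forecaster reasoned that the ester group would polarise the alkene so that C6 would be the electrophilic end. That should favour bonding at C6-C4, with negative charge delocalised into the ester group at C3. The phenyl group was expected to work against this by impeding approach at C6 and by stabilising radical or cationic character there. The forecaster concluded that these influences would largely cancel and that the ester polarisation would win slightly. It guessed that C6-C4 would be somewhat shorter than C3-C8 at the transition state.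

Barriers count from the separate molecules, in gas-phase electronic energy. OrbMol v2 (a neural network potential) yielded the structures and energies. The potential was trained to match ωB97M-V/def2-TZVPD. A small network taught on similar steps at the potential's target DFT level corrected geometries and energies alike. For the step as a whole the calculation shows a -13.1 kcal/mol reaction energy between the separate, relaxed molecules of the two sides. The reactants face an activation barrier of 17.5 kcal/mol. The blind guess of 21.0 kcal/mol for the barrier ended up 3.5 kcal/mol too high. A single initial conformer underlies the barrier.

The geometry comes next, with the product as the reference for the new bonds. The product structure has C6-C4 of length 1.56 Å at the product end and C3-C8 measuring 1.56 Å at the end of the path. The charges and the Wiberg bond orders stem from GFN2-xTB. The transition state carries a C6-C4 bond order of 0.41 in the transition state and a C3-C8 bond order of 0.33. Between the alkene carbons there is a C3-C6 bond order of 1.37. Around the furan ring the values are a C4-C1 bond order of 1.29, a C1-C2 bond order of 1.57 and a C2-C8 bond order of 1.30. The substrate has taken up electron density at the saddle point, and the furan has given up electron density at the saddle point.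

The optimised structure shows a C6-C4 distance of 2.05 Å at the saddle. The guess of 2.15 Å for C6-C4 proved 0.10 Å too long. The same geometry has a C3-C8 distance of 2.15 Å at the saddle point. The forecast of 2.27 Å for C3-C8 proved 0.12 Å too long. The carbonyl group on the alkene lies under the diene (endo), and the other approach is not told here.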